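`FC(F)(F)[C@@H:3]([CH2:7][CH:5]=[CH2:1])[CH:6]=[CH2:4]>>FC(F)(F)/[CH:3]=[CH:6]/[CH2:4][CH2:1][CH:5]=[CH2:7]`

`CC(C)[C@@H:3]([CH2:7][CH:5]=[CH2:1])[CH:6]=[CH2:4]>>CC(C)/[CH:3]=[CH:6]/[CH2:4][CH2:1][CH:5]=[CH2:7]`

One class holds both reactions shown: taken from left to right as drawn, either one is a Cope rearrangement.

One change separates the two structures: the trifluoromethyl member has a trifluoromethyl group on C3, and the isopropyl member has an isopropyl group there. The atoms and bonds that change are the same in both members, so I note them once. The left-hand side is a single open-chain diene. C3 is a stereocentre carrying the varied group, a hydrogen, an allyl arm through C7 and a vinyl arm through C6. The allyl arm is C7, C5, C1, with its double bond between C5 and C1; the vinyl arm is C6, C4, with its double bond between C6 and C4.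

The right-hand side is again a single open-chain diene, an isomer of the left-hand one, and its chain reads C3, C6, C4, C1, C5, C7. It has a new bond C1-C4, and C7-C3 is lost. C5-C7 rises to a double bond, and so does C3-C6. C1-C5 drops to a single bond, and so does C6-C4. The varied group stands directly on C3 on both sides, an atom whose bonds change. On the left, C3 is one end of the bond that breaks. On the right, it is one end of the new double bond, drawn trans, and the stereocentre is gone.

The four reaction energies are electronic energies, computed for the gas phase; two reaction energies within 1.0 kcal/mol of each other are too close to call; otherwise the more negative one is named as the lower; the structures of reactants and products were optimised once, at B3LYP-D3(BJ)/def2-SVP, and both levels use them; both reaction energies are defined alike: the difference between the reactant and the product, each at its lowest located minimum, with the left-hand side subtracted.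

At B3LYP-D3(BJ)/def2-SVP, 0.2 kcal/mol is computed as the reaction energy of the trifluoromethyl member, -2.7 kcal/mol as that of the isopropyl member: a difference of 2.9 kcal/mol, and the isopropyl member lies lower.

The trifluoromethyl member's reaction energy at B3LYP-D3(BJ)/def2-TZVP amounts to -0.6 kcal/mol, the isopropyl member's to -2.9 kcal/mol: a difference of 2.3 kcal/mol, and the isopropyl member lies lower.

Run the isopropyl member's reaction forwards and the trifluoromethyl member's backwards, on paper: the energy of that exchange is the isopropyl member's reaction energy less the trifluoromethyl member's.

The step from B3LYP-D3(BJ)/def2-SVP to B3LYP-D3(BJ)/def2-TZVP changes the reaction energy of the trifluoromethyl member by -0.8 kcal/mol and that of the isopropyl member by -0.2 kcal/mol; the difference reads -2.9 kcal/mol at B3LYP-D3(BJ)/def2-SVP and -2.3 kcal/mol at B3LYP-D3(BJ)/def2-TZVP and so changes by 0.6 kcal/mol.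

From 192 reactions of this class 249 pairs were formed and counted: one reaction energy shifts by 0.5 kcal/mol and a pair's difference by 0.5 kcal/mol (median sizes); in eight pairs out of ten the difference changes by 0.9 kcal/mol at most; for the 184 pairs that can be ranked at B3LYP-D3(BJ)/def2-SVP, the ranking at B3LYP-D3(BJ)/def2-TZVP is the same in 166, reversed in none and too close to call in 18; this pair is part of that count.

Given a further pair from this class, take the difference at B3LYP-D3(BJ)/def2-TZVP to be its value at B3LYP-D3(BJ)/def2-SVP: within 0.9 kcal/mol of that value eight times out of ten; the ranking is kept in 166 of 184 ranked pairs; single reaction energies are shifted no more than differences in this class: 0.5 kcal/mol against 0.5 kcal/mol in the median; agreement between the two settings is counted; the accuracy of either level is a separate matter.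

Held against that rule, this pair's difference changes by 0.6 kcal/mol, within the rule's 0.9 kcal/mol; the ranking is the same both times: the isopropyl member lies lower at B3LYP-D3(BJ)/def2-SVP and at B3LYP-D3(BJ)/def2-TZVP.

How often such an estimate holds was counted on some computed cases of the class; for further cases it may hold less often.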